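The link between a carbonyl carbon and an amide nitrogen carries the motion in `c1(C#N)cc(c(Oc2[c:2](cnc(Nc3ccc(C#N)cc3)n2)[NH:5][C:3](C)=[O:1])c(c1)C)C`, molecule A, and in `n1c2nc[nH:10]c2[c:8]([NH:11][C:9](=[O:7])[c:12]2cccc(c2)C(OC)=O)nc1`, molecule B. C3-N5 and C9-N11 each join a carbonyl carbon to a nitrogen that holds one hydrogen and one aromatic ring carbon. In each the step is a turn about the bond from carbon to nitrogen in an N-aryl amide. The two axes differ in what they carry. C3 bears a methyl group, whereas C9 bears, through C12, a benzene ring with a methyl ester on it. N5 sits at C2 of a pyrimidine ring, and the ring carbon beside C2 holds an aryloxy group. N11 sits at C8 on the six-membered ring of a purine, and the ring carbon beside C8 belongs also to the five-membered ring, whose nitrogen carries H10. A neural network potential named OrbMol v2 provided both energies and geometries. Molecule A is taken first, with the carbonyl oxygen O1 as the reference point for the two amide substituents. C2 and H5 of molecule A trade places: C2 is on the side of O1 in the first minimum, H5 in the second minimum. C3-N5 of molecule A is 1.38 Å in the first minimum, 1.46 Å in the transition state and 1.38 Å in the second minimum. A turn about N5-C2 of molecule A comes with the motion. The potential approximates ωB97M-V with def2-TZVPD. In molecule B the same reading applies, with O7 as the reference point. In the first minimum C8 of molecule B stands on the side of O7, and in the second minimum H11 does. At the transition state C9-N11 of molecule B comes to 1.46 Å; it is 1.36 Å in the first minimum and 1.40 Å in the second minimum. Carbonyl oxygen O7 and the ring hydrogen H10 form the one contact to follow across the path. H10···O7 of molecule B is 1.9 Å in the first minimum, 5.0 Å in the transition structure and 5.0 Å in the second minimum. The group joined through C12-C9 of molecule B turns as well, and N11-C8 of molecule B turns as well on the way. Gas-phase electronic energy is meant, measured from the starting minimum. Passage over the top requires a climb of 15.7 kcal/mol to the saddle point for molecule A, and the step of molecule A ends 1.8 kcal/mol above its start. Each barrier comes from one starting conformer only. The purine amide needs a climb of 20.7 kcal/mol to the saddle point for molecule B, and the second minimum of molecule B sits 11.3 kcal/mol above the first. One way over the top was found for each molecule, and more may exist. Set against each other, the two saddle points give the comparison. Molecule B has the higher barrier, 5.0 kcal/mol above that of molecule A. Beyond the axis, molecule A carries a nitrile-bearing anilino group and a dimethylated aryloxy ring, while molecule B carries the ester and the fused ring system. These molecules differ in more than the groups beside the axis.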